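`CO[C:7]#[CH:6].C[S:4][OH:8]`

A methoxy group sits on C7 of the alkyne `CO[C:7]#[CH:6]`, and C6, the other alkyne carbon, carries one hydrogen. In the sulfenic acid `C[S:4][OH:8]`, S4 bears a methyl group and O8, and O8 bears H8. The product side is the single molecule `CO/[CH:7]=[CH:6]/[S@:4](C)=[O:8]`. As drawn, from left to right, this step is a syn addition of a sulfenic acid to an alkyne over five centres, giving the vinyl sulfoxide. H8 passes from O8 to C7: the O8-H8 bond is lost and the C7-H8 bond forms. The new C6-S4 bond joins the sulfur to the terminal alkyne carbon. C7-C6, a triple bond in the alkyne, stands as a double bond in the product, with the methoxy group and the former H8 on C7 and with S4 and its hydrogen on C6. The sulfur-oxygen link, single in the acid, is drawn double in the sulfoxide, where S4 carries the methyl group, O8 and C6 and is drawn as a stereocentre. Across the double bond, the drawing sets the methoxy group trans to S4. The comparison is of electronic energies in the gas phase; each reaction energy is taken between the separate, relaxed molecules of the two sides; the geometries come from B3LYP-D3(BJ)/def2-SVP and stay the same at both levels. For this step the calculation gives a reaction energy of -36.0 kcal/mol at B3LYP-D3(BJ)/def2-SVP and of -41.6 kcal/mol at ωB97M-V/def2-TZVP: the reaction energy shifts by -5.6 kcal/mol. In this class, with 289 steps counted, the shift has a median of -4.4 kcal/mol, eight of ten from -5.1 kcal/mol to -2.8 kcal/mol; among those counted, this step lies under that span. For a further step of this class, the reaction energy at ωB97M-V/def2-TZVP is estimated as the one at B3LYP-D3(BJ)/def2-SVP less 4.4 kcal/mol, with a margin of 1.6 kcal/mol, as far as that span reaches from the median; the margin tells how well the one level can stand in for the other in this class, not how accurate either is. Worked on this step, -36.0 kcal/mol less 4.4 kcal/mol makes -40.4 kcal/mol; the value computed at ωB97M-V/def2-TZVP is -41.6 kcal/mol; the difference, 1.2 kcal/mol, is inside the margin; since the margin is the span's longer side, a step beyond the end nearer the median can still lie inside it.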